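What do the drawn structures alone say? The reactant `C=[C:3]1[C:5](=O)[O:1][C@H:2]1C` is a ring of four atoms: O1, C2, C3 and C5. C5 carries a carbonyl oxygen outside the ring. C3 carries a methylene group, joined by a double bond that points out of the ring. C2 bears a methyl group and one hydrogen. The products are `C=[C:3]=[CH:2]C` and `O=[C:5]=[O:1]`.

Which bonds must change between these pictures? C5-C3 breaks and C2-O1 breaks; these are opposite sides of the ring. The other two sides stay. C2-C3 rises to a double bond, and C5-O1 rises to a double bond. The four reacting atoms are thus the ring itself, and the transition state keeps them as a ring of four atoms.

That leaves open what a drawing cannot tell. Are the two breaking bonds stretched alike at the saddle point? The calculation gives C5-C3 at 1.74 Å and C2-O1 at 2.28 Å at the transition state.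

Can lengths of unlike bonds be set side by side at all? A common measure is at hand: by bond order is meant the Wiberg bond order in the IAO basis, by charge the IAO charge, at B3LYP-D3(BJ)/def2-SVP on the data set's geometries. The calculation finds that the bond order of C5-C3 at the transition state, 0.58, is larger than that of C2-O1, 0.15. What share of its own change does each number stand for? The calculation finds that C5-C3 has made 42% of its change in bond order at the transition state, and that C2-O1 has made 83% of its change in bond order. In short, at the transition state, C5-C3 is less advanced than C2-O1.

What of the two sides of the ring that remain? The calculation gives a C2-C3 bond order of 1.27 at the transition state and a C5-O1 bond order of 1.51.

With the two breaking bonds unequal, is charge separated over the ring? The two atoms of the breaking carbon-oxygen bond show a charge of 0.12 e on C2 and a charge of -0.53 e on O1. The atoms of the other breaking bond show a charge of -0.11 e on C3 and a charge of 0.56 e on C5.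

Which side does the saddle point look like? The calculation finds that on average the two breaking bonds stand at 62% of their change in bond order, and this is a late transition state.

Only now the energies, and a convention is needed for them: what follows is electronic energy at B3LYP-D3/TZVP in the gas phase wherever nothing else is named, with each barrier counted from the reactant as the data set optimised it on its own. The energies are the RGD1 data set's own, at B3LYP-D3/TZVP; the set assigned the saddle point to this reaction with a trained classifier and reports no path followed from it at a DFT level; bond orders and charges are ours, at B3LYP-D3(BJ)/def2-SVP on the data set's geometries. How high is the climb? The calculation gives a barrier of 41.1 kcal/mol in electronic energy at B3LYP-D3/TZVP in the gas phase (above the reactant as the data set optimised it on its own). How do the two sides compare? It gives a reaction energy of -6.0 kcal/mol in electronic energy at B3LYP-D3/TZVP in the gas phase (between the molecules of the two sides, each as the data set optimised it on its own). And the way back, putting the two products into one ring again? For that the calculation gives a reverse barrier of 47.1 kcal/mol in electronic energy at B3LYP-D3/TZVP in the gas phase (above the separate products, each as the data set optimised it on its own).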